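Notes to self, reading the reacting atoms straight off the drawing, `c1n[cH:6][n:5][n:7][cH:9]1.COC(C)(C)[C:8]#[CH:2]>>COC(C)(C)[c:8]1[cH:9]cn[cH:6][cH:2]1.[N:7]#[N:5]`: C6 and C9 each carry one hydrogen on the triazine ring `c1cnncn1`, C2 carries the hydrogen at the open end of the alkyne `[CH:2]#[C:8]C(C)(C)OC`, and C8 carries a carbon bearing two methyl groups and a methoxy group.

As drawn, from left to right, this step is a Diels-Alder reaction of a triazine or pyridazine with an alkyne in which dinitrogen leaves in the same kinetic step. From the saddle point the path followed at this level leads down to the aromatic ring and dinitrogen; at the bicyclic adduct's geometry, far below the saddle point, it crosses a nearly flat shelf, falling only a little, without stopping at a minimum: on this path cycloaddition and loss of dinitrogen are one step.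

On the left, the triazine is a six-membered ring of three nitrogens and three carbons. N5 and N7 are bonded to each other within it, C6 sits next to N5, and C9 sits next to N7. The other neighbour of C6 is the unlabelled ring nitrogen, and the other neighbour of C9 is the unlabelled ring carbon with its hydrogen. The alkyne has its triple bond between C8 and C2. On the right stand two molecules: the pyridine `COC(C)(C)[c:8]1[cH:9]cn[cH:6][cH:2]1`, whose ring nitrogen lies opposite C8, and dinitrogen `[N:7]#[N:5]`, made of N7 and N5. C9-C8 and C6-C2 are the new bonds on the product side, while C9-N7 and N5-C6 are gone. N7-N5, a ring bond of the triazine, is the triple bond of dinitrogen. C8-C2, triple in the alkyne, is a ring bond of the pyridine.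

The comparison is of electronic energies in the gas phase; a reaction energy is the difference between the separate, relaxed molecules of the two sides; one set of geometries, optimised at B3LYP-D3(BJ)/def2-SVP, serves both levels. At M06-2X/def2-TZVP this step's reaction energy is -101.3 kcal/mol; at ωB97M-V/def2-TZVP it is -102.4 kcal/mol; that is a shift of -1.1 kcal/mol. Among the 296 steps counted for this class, the shift has a median of -1.4 kcal/mol, eight of ten from -1.8 kcal/mol to -0.9 kcal/mol; this step is among those counted and lies inside that span. As to a further step of the class, its reaction energy at M06-2X/def2-TZVP less 1.4 kcal/mol stands for the one at ωB97M-V/def2-TZVP, give or take 0.5 kcal/mol (how far that span reaches from its median); such a margin covers the move from one level to the other and says nothing of the error left at the second. Applied to this step, the rule turns -101.3 kcal/mol into -102.7 kcal/mol (less 1.4 kcal/mol), where ωB97M-V/def2-TZVP gives -102.4 kcal/mol, 0.3 kcal/mol away, inside the margin; without the median shift the two values lie 1.1 kcal/mol apart.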